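Four bonds have to be made or broken in `[CH3:4][OH:7].FC(F)(F)[C:8](C1CC1)=[O:9]>>[CH2:4]=[O:7].FC(F)(F)[C@H:8](C1CC1)[OH:9]`: H4-C8 and H7-O9 form, and H4-C4 and O7-H7 break. The step drawn here, read from left to right, is an uncatalysed transfer of two hydrogens from an alcohol to a carbonyl group. The alcohol is methanol, `[CH3:4][OH:7]`, in which C4 carries three hydrogens, H4 among them, and a single bond to O7, and O7 carries H7. The carbonyl compound is the ketone `[O:9]=[C:8](C1CC1)C(F)(F)F`: its carbonyl carbon C8 bears a trifluoromethyl group and a cyclopropyl group, and O9 is its carbonyl oxygen. H4 passes between two carbons, C4 and C8, and H7 passes between two oxygens, O7 and O9. C4-O7 rises to a double bond and C8-O9 drops to a single bond. The products are formaldehyde, `[CH2:4]=[O:7]`, in which C4 now carries two hydrogens, and the secondary alcohol `[OH:9][C@@H:8](C1CC1)C(F)(F)F`, in which C8 bears the former H4 beside its two carbon groups and is a stereocentre as drawn, and O9 bears the former H7. The two barriers are taken from the separated molecules; one level serves throughout, B3LYP-D3(BJ)/def2-SVP in the gas phase, for geometries and harmonic frequencies too; in this class two molecules meet at the saddle point. The zero-point energy is the vibrational energy left at absolute zero; the saddle point's share less the starting point's is added to the electronic barrier. -2.7 kcal/mol: that is the correction of this step, whose barrier is 20.3 kcal/mol in electronic energy and 17.6 kcal/mol with zero-point energy. In the 131 steps counted for this class the median correction is -2.4 kcal/mol, four in five from -2.9 kcal/mol to -2.0 kcal/mol; this step's correction lies inside that range. With only the electronic barrier of a further step in hand: take off 2.4 kcal/mol, keep 0.5 kcal/mol as margin; at least four of five counted steps lay inside. Checked on this step itself: 17.9 kcal/mol from the rule, 17.6 kcal/mol from the calculation, a distance of 0.3 kcal/mol, inside the margin. B3LYP-D3(BJ)/def2-SVP puts this step's electronic barrier too low: on the same geometries ωB97M-V/def2-TZVP gives 29.8 kcal/mol.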